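The first thought on seeing `CC[S:1]C.FC(F)(F)[C:8](=[O:5])[O:9][OH:4]>>CC[S@:1](C)=[O:4].FC(F)(F)[C:8]([OH:5])=[O:9]` would go to S1: a soft, well-exposed sulfur with two lone pairs and two alkyl groups should attack the peroxide oxygen O4 along the axis of the weak O4-O9 bond.

As drawn, from left to right, this step is an oxidation of a sulfide or thiophene at sulfur by a peracid.

Partner A is `CC[S:1]C`, which bears S1, and partner B is `[O:5]=[C:8]([O:9][OH:4])C(F)(F)F`, which bears H4, O4, O5, C8 and O9.

Reading the drawing, O4 carries H4 and is joined to O9, O9 is joined to C8, and C8 bears the trifluoromethyl group and the double-bonded O5. The sulfur carries an ethyl group and a methyl group. Two bonds form, S1-O4 and H4-O5, and two break, O4-H4 and O4-O9. On the acid side, C8-O5 drops to a single bond and O9-C8 rises to a double bond.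

The forecaster reasoned that the trifluoromethyl group would make O4 much more electrophilic. It expected the alkyl groups to help further by pushing electron density onto S1. The forecaster argued that these two effects should keep the electronic part of the barrier small. The forecaster reasoned that bringing two molecules together should cost a good deal of entropy, and that this cost would add to the free-energy barrier from the separated molecules. The forecaster judged that a strong sulfur-oxygen bond replacing a feeble peroxide bond should release a great deal of energy, so the transition state should come early. It expected O4-O9 to be only modestly stretched at that point, and S1-O4 should still be well above a full single bond.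

For the calculated numbers, the level is ωB97M-V/def2-TZVP//B3LYP-D3(BJ)/def2-SVP in the gas phase and the energies are given in free energy (harmonic, 1 atm), unless something else is named; a barrier is counted from the separated molecules. The step as a whole comes out at a -46.8 kcal/mol reaction energy in free energy (harmonic, 1 atm) between the separate, relaxed molecules of the two sides at ωB97M-V/def2-TZVP//B3LYP-D3(BJ)/def2-SVP in the gas phase.

How high is the climb? On the geometries optimised at B3LYP-D3(BJ)/def2-SVP, the saddle point's and those of the minima on both sides, the barrier in free energy (harmonic, 1 atm) above the separated molecules in the gas phase comes to 7.8 kcal/mol at B3LYP-D3(BJ)/def2-SVP, 8.5 kcal/mol at B3LYP-D3(BJ)/def2-TZVP, 19.6 kcal/mol at M06-2X/6-31G(d), 18.2 kcal/mol at ωB97X-D/def2-TZVP and 17.9 kcal/mol at ωB97M-V/def2-TZVP. The blind forecast of 18.0 kcal/mol for the barrier in free energy (harmonic, 1 atm) above the separated molecules at ωB97M-V/def2-TZVP//B3LYP-D3(BJ)/def2-SVP in the gas phase was 0.1 kcal/mol too high, which counts as a hit. On the route between the two ends, the path has a single stage.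

Next come the two molecules as they meet. On the cost of reshaping each one, the electronic distortion energy of partner B at B3LYP-D3(BJ)/def2-SVP in the gas phase, 15.9 kcal/mol, is larger than that of partner A, 0.5 kcal/mol. Once distorted, the two partners meet with an electronic interaction energy of -18.9 kcal/mol between the two distorted partners at the transition state at B3LYP-D3(BJ)/def2-SVP in the gas phase. In the orbitals, partner A offers the HOMO of partner A at -5.9 eV at B3LYP-D3(BJ)/def2-SVP and partner B offers the LUMO of partner B at -1.7 eV at B3LYP-D3(BJ)/def2-SVP. For the two possible pairings, the gap from the HOMO of partner B to the LUMO of partner A at B3LYP-D3(BJ)/def2-SVP, 10.0 eV, is larger than the gap from the HOMO of partner A to the LUMO of partner B at B3LYP-D3(BJ)/def2-SVP, 4.2 eV.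

Now the geometry, bond by bond. The finished sulfur-oxygen link in the product comes to an S1-O4 distance of 1.54 Å at the product end of the path. Back on the saddle point, the optimised structure has an S1-O4 distance of 2.31 Å at the transition state. The forecast of 2.12 Å for S1-O4 was 0.19 Å too short.

The peroxide link in the peracid starts with an O4-O9 distance of 1.43 Å at the reactant end of the path. At the saddle point the structure has an O4-O9 distance of 1.72 Å at the transition state. The forecast of 1.84 Å for O4-O9 was 0.12 Å too long, which counts as a hit.

The proton needs its own look. It sits on O4 with an O4-H4 distance of 1.00 Å at the reactant end of the path, and its new partner holds it in the product with an H4-O5 distance of 1.03 Å at the product end of the path. Around the proton at the saddle point, H4-O5 at the transition state, 1.85 Å, is longer than O4-H4, 0.99 Å.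

Lengths give one view of the bonds and electrons give another: bond orders are Wiberg bond orders in the IAO basis and charges are IAO charges, at B3LYP-D3(BJ)/def2-SVP. Between the partners, partner A has given up 0.34 e of charge at the transition state, and partner B has taken up 0.34 e of charge at the transition state. The sulfur atom S1 carries 0.13 e on S1 at the reactant end of the path, and then 0.32 e on S1 at the transition state. The peroxide oxygen O9 carries -0.16 e on O9 at the reactant end of the path, and then -0.28 e on O9 at the transition state.

The saddle point has a bond order of 0.34 for S1-O4 and a bond order of 0.61 for O4-O9. The proton's two links carry a bond order of 0.77 for O4-H4 and a bond order of 0.08 for H4-O5. As for the sequence, along the path S1-O4 changes before H4-O5, and along the path O4-H4 lags behind O4-O9. Along the path H4-O5 and O4-H4 change together.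

How far has each bond come? S1-O4 has covered 27% of the way to its product bond order at the transition state, and O4-O9 has covered 37% of the way to its product bond order. For the proton, H4-O5 has covered 12% of the way to its product bond order, and O4-H4 has covered -8% of the way to its product bond order. The four forming and breaking bonds have made 17% of their change in bond order on average. The blind forecast that the transition state would be early holds: the transition state is early.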